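When people quote "the barrier" for this reaction, which number do they mean, and how high is it?

Look first at what sits on the reacting atoms in `CC(=O)/[CH:6]=[N+:9](/C)[O-:4].CCO[C:5](C)=[CH2:3]>>CCO[C@:5]1(C)[O:4][N:9](C)[C@@H:6](C(C)=O)[CH2:3]1`. C6 carries an acetyl group and a hydrogen, and a double bond joins it to N9. N9 has a formal positive charge and carries a methyl group and O4, which has a formal negative charge. On the other molecule, C5 carries an ethoxy group and a methyl group, and a double bond joins it to the methylene end C3. Two bonds form, C6-C3 and O4-C5, while C6-N9 and C3-C5 each drop to a single bond. The product holds a ring of five atoms.

As drawn, from left to right, this step is a 1,3-dipolar cycloaddition of a nitrone to an alkene.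

From the structures alone, what might one guess? The forecaster reasoned that the acetyl group would lower the empty frontier orbital of the nitrone. It reasoned that the ethoxy group would raise the filled frontier orbital of the alkene. The forecaster judged that the two effects would pull in the same direction, and it expected a barrier below that of an unactivated nitrone with a simple alkene. The forecaster thought that the methyl group on the forming quaternary centre would keep that barrier from vanishing. The forecaster reasoned that two pi bonds would turn into two sigma bonds and that the charge separation of the nitrone would be removed. It expected a strongly downhill reaction. It thought the new quaternary carbon and the lost conjugation of the acetyl group would trim that somewhat.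

Energies need a convention first. Unless something else is named, barriers are counted from the separated molecules and given in electronic energy, in the gas phase, at ωB97M-V/def2-TZVP//B3LYP-D3(BJ)/def2-SVP. The calculation gives a barrier of 13.4 kcal/mol at ωB97M-V/def2-TZVP//B3LYP-D3(BJ)/def2-SVP in the gas phase, in electronic energy, above the separated molecules. The blind forecast of 11.0 kcal/mol for the barrier in electronic energy above the separated molecules at ωB97M-V/def2-TZVP//B3LYP-D3(BJ)/def2-SVP in the gas phase turned out 2.4 kcal/mol too low.

Now keep the saddle point and change the kind of energy. The first correction gives a barrier of 14.4 kcal/mol at ωB97M-V/def2-TZVP//B3LYP-D3(BJ)/def2-SVP in the gas phase, in electronic energy with zero-point energy, above the separated molecules. Next in line stands a barrier of 13.9 kcal/mol at ωB97M-V/def2-TZVP//B3LYP-D3(BJ)/def2-SVP in the gas phase, in enthalpy, above the separated molecules.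

The free energy of activation is the difference in free energy between the saddle point and the separated molecules, the quantity that goes into a rate constant. Its harmonic form comes to a barrier of 27.9 kcal/mol at ωB97M-V/def2-TZVP//B3LYP-D3(BJ)/def2-SVP in the gas phase, in free energy (harmonic, 1 atm), above the separated molecules. The other standard state yields a barrier of 26.0 kcal/mol at ωB97M-V/def2-TZVP//B3LYP-D3(BJ)/def2-SVP in the gas phase, in free energy (harmonic, 1 M), above the separated molecules. The treatment of the low modes brings us to a barrier of 28.5 kcal/mol at ωB97M-V/def2-TZVP//B3LYP-D3(BJ)/def2-SVP in the gas phase, in free energy (low modes after Grimme, 1 atm), above the separated molecules. With that treatment and the other standard state, we arrive at a barrier of 26.6 kcal/mol at ωB97M-V/def2-TZVP//B3LYP-D3(BJ)/def2-SVP in the gas phase, in free energy (low modes after Grimme, 1 M), above the separated molecules.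

What if the method changes while the geometries stay put? Level after level on the same structures (the saddle point and the minima on both sides, from B3LYP-D3(BJ)/def2-SVP), the barrier in electronic energy above the separated molecules in the gas phase reads 8.2 kcal/mol at B3LYP-D3(BJ)/def2-SVP, 18.5 kcal/mol at B3LYP/6-31G(d), 14.0 kcal/mol at B3LYP-D3(BJ)/def2-TZVP and 13.4 kcal/mol at ωB97M-V/def2-TZVP. Two comparisons go with that series. With B3LYP-D3(BJ)/def2-SVP as the reference, B3LYP/6-31G(d)//B3LYP-D3(BJ)/def2-SVP gives a barrier, counted from the separated molecules, that is 10.3 kcal/mol higher, in electronic energy in the gas phase. In the same way, with B3LYP-D3(BJ)/def2-SVP as the reference, B3LYP-D3(BJ)/def2-TZVP//B3LYP-D3(BJ)/def2-SVP gives a barrier, counted from the separated molecules, that is 5.8 kcal/mol higher, in electronic energy in the gas phase.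

Where does the step lead? The path ends with a -25.2 kcal/mol reaction energy at B3LYP-D3(BJ)/def2-SVP in the gas phase, in electronic energy, between the minima at the two ends of the path. The same two minima have a -33.9 kcal/mol reaction energy at ωB97M-V/def2-TZVP//B3LYP-D3(BJ)/def2-SVP in the gas phase, in electronic energy, between the minima at the two ends of the path. The separate molecules have a -37.5 kcal/mol reaction energy at ωB97M-V/def2-TZVP//B3LYP-D3(BJ)/def2-SVP in the gas phase, in electronic energy, between the separate, relaxed molecules of the two sides. The blind forecast of -28.0 kcal/mol for the reaction energy in electronic energy between the separate, relaxed molecules of the two sides at ωB97M-V/def2-TZVP//B3LYP-D3(BJ)/def2-SVP in the gas phase turned out 9.5 kcal/mol too high.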